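I take the drawing as it stands: `C=C(F)/[CH:7]=[CH:1]\[CH:9]=[CH:2]/[CH2:4]C(C)(C)C>>C=C(F)[CH2:7]/[CH:1]=[CH:9]\[CH:2]=[CH:4]\C(C)(C)C`.

The forecaster reasoned that the two cis double bonds would let C4 and C7 approach one another and that H4 would pass between them in a cyclic arrangement.

The step drawn here, read from left to right, is a [1,5]-sigmatropic hydrogen shift.

I fix the atoms now. H4 sits on C4, and C4 also carries the tert-butyl group. C7 sits next to the fluorinated vinyl group, which is drawn alike on both sides. C1, C9 and C2 link the two ends. H4-C4 breaks. H4-C7 forms. C1-C7 drops to a single bond, and so does C2-C9. C9-C1 rises to a double bond, and so does C4-C2. I see nothing else changing in the drawing.

What are the two ends worth? The forecaster argued that the tert-butyl group would make the breaking bond somewhat weaker than a plain methyl carbon-hydrogen bond. It reasoned that the reactant would enjoy full triene conjugation, whereas the product would have a diene beside an isolated fluorinated double bond. The forecaster thought that the tert-butyl group would gain relief on becoming trans. It judged that these effects would roughly cancel. The step should then favour neither side strongly. H4 would be suspended between two carbons of comparable character. The forecaster concluded that the transition state should be central and nearly symmetric. Both partial bonds should be stretched alike, with the breaking one a touch shorter than the forming one. For the height of the climb, the forecaster reasoned that the rigid cyclic arrangement would be costly and that alkyl substitution would ease that cost only slightly.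

Now I open the calculation, and I start at the bond that must break. The reactant side has H4-C4 at 1.10 Å at the reactant end of the path. The optimised transition state has H4-C4 at 1.42 Å at the transition state. The forecast of 1.42 Å for H4-C4 was exactly right, which counts as a hit.

Next I go to the bond that must form. The path ends with H4-C7 at 1.10 Å at the product end of the path. The transition state has H4-C7 at 1.46 Å at the transition state. The forecast of 1.45 Å for H4-C7 was 0.01 Å too short, which counts as a hit.

I set the two side by side: H4-C7 at the transition state, 1.46 Å, is longer than H4-C4, 1.42 Å.

Then I look at the motion itself. The transition state carries a single imaginary frequency of 1561i cm-1. H4-C4 makes up 52% of the stretching of the two forming and breaking bonds in the imaginary mode, and H4-C7 makes up 48% of the stretching of the two forming and breaking bonds in the imaginary mode.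

Lengths alone leave me short of the electrons, so I turn to bonding. The charges are IAO charges and the bond orders are of Wiberg's kind, in the IAO basis, at B3LYP-D3(BJ)/def2-SVP. For the migrating hydrogen I read an H4-C4 bond order of 0.46 at the transition state and an H4-C7 bond order of 0.43. In the chain I read a C4-C2 bond order of 1.39 and a C9-C1 bond order of 1.51. Then come a C2-C9 bond order of 1.41 and a C1-C7 bond order of 1.30.

How far has each partial bond come? H4-C4 has covered 51% of the way to its product bond order, and H4-C7 has covered 46% of the way to its product bond order. The two forming and breaking bonds have made 49% of their change in bond order on average. As to the look of this structure, the blind forecast that the transition state would be central holds: the transition state is central. H4-C4 and H4-C7 are about equally far along at the transition state. Along the path H4-C4 and H4-C7 change together. Along the path the bonds change in one stage.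

The charges are next, each beside its partner from the reactant side. The migrating atom has a charge of 0.13 e on H4 at the reactant end of the path, then a charge of 0.13 e on H4 at the transition state. The carbon it leaves has a charge of -0.24 e on C4 at the reactant end of the path, then a charge of -0.18 e on C4 at the transition state. The carbon it reaches has a charge of -0.17 e on C7 at the reactant end of the path, then a charge of -0.23 e on C7 at the transition state.

One question remains, and it is the height of the climb. Energies are given in free energy (harmonic, 1 M) at ωB97M-V/def2-TZVP//B3LYP-D3(BJ)/def2-SVP in the gas phase, unless something else is named, and a barrier is counted from the reactant at its lowest located minimum. The calculation gives a barrier of 36.1 kcal/mol in free energy (harmonic, 1 M) above the reactant at its lowest located minimum at ωB97M-V/def2-TZVP//B3LYP-D3(BJ)/def2-SVP in the gas phase. The blind forecast of 35.0 kcal/mol for the barrier in free energy (harmonic, 1 M) above the reactant at its lowest located minimum at ωB97M-V/def2-TZVP//B3LYP-D3(BJ)/def2-SVP in the gas phase was 1.1 kcal/mol too low, which counts as a hit.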